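`CO[C@@H]1[C@@H](C#N)[C@@H:7]2[N:8]=[N:1][C@H:6]1[CH:3]=[N:5]2`

Two bonds have to break and none has to form: C6-N1 breaks and N8-C7 breaks. That is all that holds the N1 and N8 pair to the carbon skeleton, as the labelled reaction shows: `CO[C@@H]1[C@@H](C#N)[C@@H:7]2[N:8]=[N:1][C@H:6]1[CH:3]=[N:5]2>>CO[C@@H]1[C@@H](C#N)[CH:7]=[N:5][CH:3]=[CH:6]1.[N:1]#[N:8]`. The starting material `CO[C@@H]1[C@@H](C#N)[C@@H:7]2[N:8]=[N:1][C@H:6]1[CH:3]=[N:5]2` is bicyclic. C6 and C7 are its bridgeheads, and three bridges run between them. One bridge is the pair N1 and N8, joined by a double bond. Another is C3 and N5, also joined by a double bond. The remaining one consists of the two unlabelled carbons, of which one bears the methoxy group and its neighbour bears the cyano group. The methoxy-bearing carbon is attached to C6, the cyano-bearing carbon to C7.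

What is left once the two bonds are gone? The drawing gives a six-membered ring, `CO[C@@H]1[C@@H](C#N)[CH:7]=[N:5][CH:3]=[CH:6]1`, and dinitrogen, `[N:1]#[N:8]`. In that ring C6-C3 rises to a double bond, N5-C3 drops to a single bond and C7-N5 rises to a double bond, while N1-N8 goes from a double bond to a triple bond.

A drawing says nothing about the course of events, and a sceptic has to ask for it. Does the path run in a single stage or does it pause on the way? Where along it does the transition state lie? How far has each of the two breaking bonds come at that point? How high is the barrier?

Before any number is read, its meaning must be fixed. On the bonding side, bond orders are Wiberg bond orders in the IAO basis and charges are IAO charges. On the energy side, what follows is electronic energy at B3LYP-D3(BJ)/def2-SVP in the gas phase wherever nothing else is named, with each barrier counted from the minimum at the reactant end of the path.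

What do the two bridgehead bonds to nitrogen look like at the reactant end of the stretch? The calculation gives that at 2% of the stretch of the path in which the bonds change the electronic energy at B3LYP-D3(BJ)/def2-SVP in the gas phase is 1.5 kcal/mol above the minimum at the reactant end of the path, with C6-N1 at 1.58 Å (bond order 0.87), N8-C7 at 1.57 Å (0.87).

Next to be known is the position of the summit. According to the calculation, the transition state comes at 26% of the stretch of the path in which the bonds change, and judged by how far the bond changes have come, the transition state is early. Do the two bonds differ there? On this the calculation finds that C6-N1 and N8-C7 are about equally far along at the transition state. As for a pause on the way, the path has a single stage.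

How much bonding between the ring carbons and the departing nitrogens remains beyond the summit, and where does the energy stand there? The calculation gives that at 51% of the stretch of the path in which the bonds change the electronic energy at B3LYP-D3(BJ)/def2-SVP in the gas phase is -1.2 kcal/mol above the minimum at the reactant end of the path, with C6-N1 at 2.11 Å (bond order 0.24), N8-C7 at 2.05 Å (0.26).

The height of the summit itself is still open. For it the calculation gives a 7.1 kcal/mol barrier in electronic energy above the minimum at the reactant end of the path at B3LYP-D3(BJ)/def2-SVP in the gas phase. How does the figure come out when the energy is taken again on the same geometries by another method? That calculation gives a 10.5 kcal/mol barrier in electronic energy above the minimum at the reactant end of the path at ωB97M-V/def2-TZVP//B3LYP-D3(BJ)/def2-SVP in the gas phase.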